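As drawn in `FC(F)(F)c1cccc([N:4]=[N+:2]=[N-:3])c1.CO[C:5]#[CH:6]>>CO[c:5]1[n:4](-c2cccc(C(F)(F)F)c2)[n:2][n:3][cH:6]1`, the azide nitrogen N4 carries a phenyl ring with a trifluoromethyl group in the meta position, N2 is the central nitrogen and N3 is the bare terminal nitrogen. On the alkyne, C5 carries a methoxy group through its oxygen and C6 carries a hydrogen. The step drawn here, read from left to right, is a 1,3-dipolar cycloaddition of an azide to an alkyne. N4-C5 and N3-C6 are the two bonds that form. The product is `CO[c:5]1[cH:6][n:3][n:2][n:4]1-c1cccc(C(F)(F)F)c1`, a ring of five atoms in which the methoxy group on C5 and the aryl group on N4 stand on adjacent ring positions.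

The forecaster reasoned that the methoxy group would push electron density onto C6. It reasoned that the trifluoromethyl group would leave N4 electron-deficient. From the structures one would expect a good match of N3 with C6 and of N4 with C5, and that match should lower the barrier below that of an unactivated alkyne with an unactivated azide. The forecaster reasoned that this alkyne was neither strained nor strongly withdrawing, so the matching should lower the barrier without removing it. The forecaster expected a strongly exothermic step, since two pi bonds would be traded for two sigma bonds and a triazole ring would be created.

To put numbers on the step, unless something else is named, an energy here is an electronic energy at ωB97M-V/def2-TZVP on geometries from B3LYP-D3(BJ)/def2-SVP in the gas phase and a barrier is counted from the separated molecules. For the saddle point of this ring closure, the calculation finds a barrier of 17.8 kcal/mol at ωB97M-V/def2-TZVP//B3LYP-D3(BJ)/def2-SVP in the gas phase, in electronic energy, above the separated molecules. The blind forecast of 21.5 kcal/mol for the barrier in electronic energy above the separated molecules at ωB97M-V/def2-TZVP//B3LYP-D3(BJ)/def2-SVP in the gas phase lies 3.7 kcal/mol over the calculated value.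

Zero-point energy is the vibrational energy that a molecule keeps even in its lowest vibrational level. With this term included, the climb comes to a barrier of 18.3 kcal/mol at ωB97M-V/def2-TZVP//B3LYP-D3(BJ)/def2-SVP in the gas phase, in electronic energy with zero-point energy, above the separated molecules. Enthalpy then gives a barrier of 18.1 kcal/mol at ωB97M-V/def2-TZVP//B3LYP-D3(BJ)/def2-SVP in the gas phase, in enthalpy, above the separated molecules. With free energy the climb comes out as a barrier of 29.2 kcal/mol at ωB97M-V/def2-TZVP//B3LYP-D3(BJ)/def2-SVP in the gas phase, in free energy (harmonic, 1 atm), above the separated molecules. The low modes are the next matter, and their treatment gives a barrier of 30.9 kcal/mol at ωB97M-V/def2-TZVP//B3LYP-D3(BJ)/def2-SVP in the gas phase, in free energy (low modes after Grimme, 1 atm), above the separated molecules. The standard state is the last choice, and its change gives a barrier of 27.3 kcal/mol at ωB97M-V/def2-TZVP//B3LYP-D3(BJ)/def2-SVP in the gas phase, in free energy (harmonic, 1 M), above the separated molecules. Combined with the treatment of the low modes, the same change gives a barrier of 29.0 kcal/mol at ωB97M-V/def2-TZVP//B3LYP-D3(BJ)/def2-SVP in the gas phase, in free energy (low modes after Grimme, 1 M), above the separated molecules.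

Beyond the saddle point the path runs on to the product. The step has a -77.9 kcal/mol reaction energy at ωB97M-V/def2-TZVP//B3LYP-D3(BJ)/def2-SVP in the gas phase, in electronic energy, between the separate, relaxed molecules of the two sides. The blind forecast of -61.0 kcal/mol for the reaction energy in electronic energy between the separate, relaxed molecules of the two sides at ωB97M-V/def2-TZVP//B3LYP-D3(BJ)/def2-SVP in the gas phase lies 16.9 kcal/mol over the calculated value. The path has a -71.6 kcal/mol reaction energy at ωB97M-V/def2-TZVP//B3LYP-D3(BJ)/def2-SVP in the gas phase, in electronic energy, between the minima at the two ends of the path. The same path also has a -68.9 kcal/mol reaction energy at B3LYP-D3(BJ)/def2-SVP in the gas phase, in electronic energy, between the minima at the two ends of the path.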